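What sits on the reacting atoms? In `CCOc1cccc([C:4]#[N+:7][S-:3])c1` the carbon C4 carries a benzene ring with an ethoxy group in the meta position. C4 is joined to N7, which bears a positive formal charge, and N7 is joined to S3, which bears a negative one and stands at the end of the chain. In `Cl[C:5]#[CH:2]` the alkyne carbon C5 carries the chlorine and its neighbour C2 carries a hydrogen. The step as drawn is `CCOc1cccc([C:4]#[N+:7][S-:3])c1.Cl[C:5]#[CH:2]>>CCOc1cccc(-[c:4]2[n:7][s:3][cH:2][c:5]2Cl)c1`.

The step drawn here, read from left to right, is a 1,3-dipolar cycloaddition of a nitrile sulfide to an alkyne.

Two bonds must form, C4-C5 and S3-C2, and in the drawn product they close a five-membered ring of C4, N7, S3, C2 and C5. The saddle point and the minima on both sides were optimised at B3LYP-D3(BJ)/def2-SVP, and every other level is a single point on those geometries. A sceptic has three things to ask. How high is the barrier at the level of the geometry? What does each other level give for it? How far does each of them stand from that reference?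

Barriers are counted from the separated molecules; unless something else is named they are given in electronic energy, in the gas phase, at B3LYP-D3(BJ)/def2-SVP. The reference is a barrier of 8.3 kcal/mol in electronic energy above the separated molecules at B3LYP-D3(BJ)/def2-SVP in the gas phase. The first single point to set beside it carries a barrier of 18.0 kcal/mol in electronic energy above the separated molecules at B3LYP/6-31G(d)//B3LYP-D3(BJ)/def2-SVP in the gas phase. Changing the basis set brings a barrier of 17.5 kcal/mol in electronic energy above the separated molecules at B3LYP/def2-SVP//B3LYP-D3(BJ)/def2-SVP in the gas phase. With a different functional and basis set, the calculation arrives at a barrier of 13.3 kcal/mol in electronic energy above the separated molecules at M06-2X/6-311+G(d,p)//B3LYP-D3(BJ)/def2-SVP in the gas phase. Next comes a barrier of 15.5 kcal/mol in electronic energy above the separated molecules at ωB97X-D/def2-TZVP//B3LYP-D3(BJ)/def2-SVP in the gas phase. The remaining single point carries a barrier of 12.8 kcal/mol in electronic energy above the separated molecules at ωB97M-V/def2-TZVP//B3LYP-D3(BJ)/def2-SVP in the gas phase.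

And what separates the two ends of the step? The reference here is a reaction energy in electronic energy between the separate, relaxed molecules of the two sides at B3LYP-D3(BJ)/def2-SVP in the gas phase that comes to -83.5 kcal/mol. Two single points bring a reaction energy in electronic energy between the separate, relaxed molecules of the two sides at B3LYP/6-31G(d)//B3LYP-D3(BJ)/def2-SVP in the gas phase that comes to -76.9 kcal/mol and a reaction energy in electronic energy between the separate, relaxed molecules of the two sides at B3LYP/def2-SVP//B3LYP-D3(BJ)/def2-SVP in the gas phase that comes to -75.4 kcal/mol. The other three carry a reaction energy in electronic energy between the separate, relaxed molecules of the two sides at M06-2X/6-311+G(d,p)//B3LYP-D3(BJ)/def2-SVP in the gas phase that comes to -83.0 kcal/mol, a reaction energy in electronic energy between the separate, relaxed molecules of the two sides at ωB97X-D/def2-TZVP//B3LYP-D3(BJ)/def2-SVP in the gas phase that comes to -87.2 kcal/mol and a reaction energy in electronic energy between the separate, relaxed molecules of the two sides at ωB97M-V/def2-TZVP//B3LYP-D3(BJ)/def2-SVP in the gas phase that comes to -90.1 kcal/mol.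

That leaves the distance of each barrier from the reference, taken level by level. Set against B3LYP-D3(BJ)/def2-SVP, B3LYP/6-31G(d)//B3LYP-D3(BJ)/def2-SVP raises the barrier, counted from the separated molecules, by 9.7 kcal/mol, both in electronic energy in the gas phase. What part does the dispersion term play within the reference level? At B3LYP-D3(BJ)/def2-SVP, in electronic energy, the D3(BJ) dispersion term lowers the barrier, counted from the separated molecules, by 9.1 kcal/mol. Turning to the next level, set against B3LYP-D3(BJ)/def2-SVP, M06-2X/6-311+G(d,p)//B3LYP-D3(BJ)/def2-SVP raises the barrier, counted from the separated molecules, by 5.0 kcal/mol, both in electronic energy in the gas phase. For the one after it, set against B3LYP-D3(BJ)/def2-SVP, ωB97X-D/def2-TZVP//B3LYP-D3(BJ)/def2-SVP raises the barrier, counted from the separated molecules, by 7.2 kcal/mol, both in electronic energy in the gas phase. Finally, set against B3LYP-D3(BJ)/def2-SVP, ωB97M-V/def2-TZVP//B3LYP-D3(BJ)/def2-SVP raises the barrier, counted from the separated molecules, by 4.5 kcal/mol, both in electronic energy in the gas phase.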